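Which bonds change when this tetrazole gives off dinitrogen, and what margin do I keep on the barrier of a further reaction like it?

Start with the groups on the reacting atoms, in the reaction as drawn: `O=[N+]([O-])c1ccc(-[c:6]2[n:9][n:7][n:1](-c3ccccc3)[n:2]2)cc1>>O=[N+]([O-])c1ccc([C:6]#[N+:2][N-:1]c2ccccc2)cc1.[N:9]#[N:7]`. As drawn, from left to right, this step is a loss of dinitrogen from a 2,5-disubstituted tetrazole to a nitrile imine.

The reactant has a five-membered ring of one carbon and four nitrogens, and two of those ring atoms carry a substituent. C6 bears a phenyl ring with a nitro group in the para position. N1 bears an unsubstituted phenyl ring. N2, N7 and N9 bear nothing beyond their ring neighbours. Going round the ring from C6, the atoms run N9, N7, N1, N2 and back to C6. The two substituted atoms are therefore not direct neighbours: N2 stands between them on one side, and the pair N9 and N7 on the other. Neither atom of that pair carries a group, so the pair departs as bare dinitrogen.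

Two bonds break: C6-N9 and N1-N7. These are the two ring bonds that tie the pair to the rest of the ring, one to the carbon and one to the nitrogen with the phenyl ring. No bond forms between atoms that were unbonded in the reactant. The drawn product has lost the ring and is an open chain: the nitro-bearing aryl group, then C6, N2, N1 and the phenyl ring. C6-N2 is a triple bond there, N2 carries a formal positive charge, and N1 carries a formal negative charge. N7-N9 is the triple bond of the uncharged dinitrogen.

In this class one molecule passes through the saddle point; level, geometries and harmonic frequencies: B3LYP-D3(BJ)/def2-SVP, gas phase; both barriers count from the reactant at its lowest located minimum. The energy that vibrations keep at absolute zero, the zero-point energy, differs between starting point and saddle point: that difference is added. In electronic energy 38.6 kcal/mol, with zero-point energy 34.8 kcal/mol: this reaction's correction comes to -3.8 kcal/mol. Four in five of 197 counted reactions of the class show a correction from -3.9 kcal/mol to -3.6 kcal/mol, median -3.7 kcal/mol. Among these reactions a correction of -3.7 kcal/mol brought the electronic barrier to the one with zero-point energy, within a margin of 0.2 kcal/mol, in at least four cases in five. 38.6 kcal/mol less 3.7 kcal/mol leaves 34.9 kcal/mol; computed: 34.8 kcal/mol; the gap, 0.1 kcal/mol, lies inside the margin.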